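In `C/[N:2]=[CH:8]/[CH-:7][N+:1]#[C:3]C(F)(F)F>>C[n:2]1[cH:8][cH:7][n:1][c:3]1C(F)(F)F`, each of the two atoms that must bond carries one group: N2 bears a methyl group and C3 a trifluoromethyl group. As drawn, C3 is joined to N1 by a triple bond. N1 carries the formal positive charge, and its other neighbour, C7, carries the formal negative charge. C8 stands between C7 and N2 and is doubly bonded to N2.

The step drawn here, read from left to right, is a ring closure of a C-imidoyl nitrile ylide to an imidazole.

The one new bond is C3-N2. The product contains a five-membered ring. In the same step C3-N1 drops to a double bond, C8-N2 drops to a single bond and C7-C8 rises to a double bond. How high is the saddle point between these two structures? And if the barrier is quoted in another kind of energy, what number stands in its place?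

What follows is electronic energy at ωB97M-V/def2-TZVP on geometries from B3LYP-D3(BJ)/def2-SVP in the gas phase, with each barrier counted from the minimum at the reactant end of the path, wherever nothing else is named. For this ring closure the calculation places a barrier of 2.1 kcal/mol at ωB97M-V/def2-TZVP//B3LYP-D3(BJ)/def2-SVP in the gas phase, in electronic energy, above the minimum at the reactant end of the path. Zero-point energy is the first term to enter, and with it the step shows a barrier of 2.0 kcal/mol at ωB97M-V/def2-TZVP//B3LYP-D3(BJ)/def2-SVP in the gas phase, in electronic energy with zero-point energy, above the minimum at the reactant end of the path.

The enthalpy of activation is the enthalpy difference between the saddle point and the reactant minimum, which includes the zero-point term and the thermal energy of both structures. For the present step the computed value is a barrier of 1.4 kcal/mol at ωB97M-V/def2-TZVP//B3LYP-D3(BJ)/def2-SVP in the gas phase, in enthalpy, above the minimum at the reactant end of the path.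

What does the free energy say? The harmonic treatment assigns the step a barrier of 3.3 kcal/mol at ωB97M-V/def2-TZVP//B3LYP-D3(BJ)/def2-SVP in the gas phase, in free energy (harmonic, 1 atm), above the minimum at the reactant end of the path. The low vibrational modes are the next choice, and the treatment after Grimme yields a barrier of 2.9 kcal/mol at ωB97M-V/def2-TZVP//B3LYP-D3(BJ)/def2-SVP in the gas phase, in free energy (low modes after Grimme, 1 atm), above the minimum at the reactant end of the path.

The standard state comes last. On that footing the harmonic treatment yields a barrier of 3.3 kcal/mol at ωB97M-V/def2-TZVP//B3LYP-D3(BJ)/def2-SVP in the gas phase, in free energy (harmonic, 1 M), above the minimum at the reactant end of the path. The treatment after Grimme, on the same footing, yields a barrier of 2.9 kcal/mol at ωB97M-V/def2-TZVP//B3LYP-D3(BJ)/def2-SVP in the gas phase, in free energy (low modes after Grimme, 1 M), above the minimum at the reactant end of the path.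

Where does the step lead? The ring closure has a reaction energy of -69.3 kcal/mol at ωB97M-V/def2-TZVP//B3LYP-D3(BJ)/def2-SVP in the gas phase, in electronic energy, between the minima at the two ends of the path. The same path shows a reaction energy of -64.2 kcal/mol at B3LYP-D3(BJ)/def2-SVP in the gas phase, in electronic energy, between the minima at the two ends of the path.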